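We begin at the reactant end of the path, with every bond still as drawn. Let us put the step on the board: `O=C[c:4]1nc[cH:7][n:2][n:9]1.CC(=O)c1ccc([C:5]#[CH:1])cc1>>CC(=O)c1ccc(-[c:5]2[c:4](C=O)nc[cH:7][cH:1]2)cc1.[N:2]#[N:9]`. On the left we have a six-membered ring with three nitrogens. Reading around it by the labels, C4 carries the aldehyde group and is bonded to N9, N9 is bonded to N2, N2 is bonded to C7, and C7 bears a hydrogen. The third ring nitrogen carries no label and stays in the ring. The other partner is an alkyne: C5 bears the benzene ring, with an acetyl group para to the alkyne, and C1 is the terminal carbon with its hydrogen. On the right the two alkyne carbons belong to a new six-membered ring with one nitrogen, and N2 and N9 have left as dinitrogen. Two bonds form, C4-C5 and C7-C1, and two break, C4-N9 and N2-C7. C4 and C7 are separated by N9 and N2 on one side of the ring, so each of them swaps a ring nitrogen for an alkyne carbon.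

As drawn, from left to right, this step is a Diels-Alder reaction of a triazine or pyridazine with an alkyne in which dinitrogen leaves in the same kinetic step. From the saddle point the path followed at this level leads down to the aromatic ring and dinitrogen and passes the bicyclic adduct's geometry without stopping at a minimum.

We have two matters open: the place of the transition state on the path, and the order in which these bonds move. One note on our footing: here the level is B3LYP-D3(BJ)/def2-SVP in the gas phase, energies are told in electronic energy and a barrier is measured from the complex of the two partners, save where something else is named. For the changing bonds, bond orders are Wiberg bond orders in the IAO basis.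

Where does the transition state lie? The transition state is reached at 13% of the stretch of the path in which the bonds change. Judged by how far the bond changes have come at the transition state, 19% on average (under 40% early, over 60% late), the transition state is early; the per cent of the stretch says where it lies on the way, which is another measure.

We put a finger on C7 and C1, then on C4 and C5, and read the ring bonds C4-N9 and N2-C7 alongside. 13% of the way along the stretch of the path in which the bonds change, the electronic energy at B3LYP-D3(BJ)/def2-SVP in the gas phase lies 27.7 kcal/mol above the complex of the two partners; C4-C5 measures 2.63 Å (bond order 0.16), C7-C1 measures 1.92 Å (0.49), C4-N9 measures 1.37 Å (1.27), N2-C7 measures 1.40 Å (1.20). In the calculation the climb comes out as a 27.7 kcal/mol barrier above the complex of the two partners, in electronic energy at B3LYP-D3(BJ)/def2-SVP in the gas phase. Beside it the calculation places a 32.2 kcal/mol barrier above the complex of the two partners, in electronic energy at ωB97M-V/def2-TZVP//B3LYP-D3(BJ)/def2-SVP in the gas phase. The path runs in two stages through a single transition state, with no minimum between them.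

At the saddle point, which of the new bonds, C4-C5 or C7-C1, has come further? At the transition state, C7-C1 is further along than C4-C5. And along the path, do these two change together or one after the other? Along the path C7-C1 changes before C4-C5. C7-C1 has made half of its change by 19% of the stretch of the path in which the bonds change, and C4-C5 has made half of its change by 37% of that stretch.

Now the ring bonds that break. How do C4-N9 and N2-C7 move relative to each other? Along the path N2-C7 and C4-N9 change together. C4-N9 has made half of its change by 72% of the stretch of the path in which the bonds change, and N2-C7 has made half of its change by 71% of that stretch.

We go on to C4-N9 and N2-C7 once more, with C4-C5 and C7-C1 beside them. 74% of the way along the stretch of the path in which the bonds change, the electronic energy at B3LYP-D3(BJ)/def2-SVP in the gas phase lies 11.8 kcal/mol below the complex of the two partners; C4-C5 measures 1.49 Å (bond order 1.03), C7-C1 measures 1.47 Å (1.11), C4-N9 measures 1.74 Å (0.63), N2-C7 measures 1.75 Å (0.64). From the point at 74% of that stretch the energy has 76.3 kcal/mol yet to fall to the minimum at the product end of the path. Overall the calculation gives a -88.1 kcal/mol reaction energy between the minima at the two ends of the path, in electronic energy at B3LYP-D3(BJ)/def2-SVP in the gas phase.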